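The problem concerns one step, `[H]/N=C/[CH:2]([O:4]C)[C-:3]=[NH2+:9]>>[H]/N=C/[CH:2]=[C:3](/[O:4]C)[NH2:9]`, in which a methoxy group changes its carbon. What are the barrier and the reaction energy of this step? The convention of the answer is fixed as follows: unless something else is named, an energy here is an electronic energy at B3LYP-D3/TZVP in the gas phase, and a barrier is counted from the reactant as the data set optimised it on its own. The energies are the RGD1 data set's own, at B3LYP-D3/TZVP; the set assigned the saddle point to this reaction with a trained classifier and reports no path followed from it at a DFT level; bond orders and charges are ours, at B3LYP-D3(BJ)/def2-SVP on the data set's geometries. The data set lists this step in the opposite direction: the side told here as the reactant is the one that it lists as the product, and the barrier told here is counted from the data set's own energies of the saddle point and of that side.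

The solution begins with the drawn structures. The reactant `[H]/N=C/[CH:2]([C-:3]=[NH2+:9])[O:4]C` has a chain of three carbon atoms. One terminal carbon is the carbon of an imine group. The middle carbon, C2, carries a hydrogen atom and the methoxy oxygen O4. The other terminal carbon, C3, is drawn with a formal negative charge and a double bond to N9, which is drawn with a formal positive charge and bears two hydrogen atoms. In the product `[H]/N=C/[CH:2]=[C:3](\[NH2:9])[O:4]C` the methoxy oxygen stands on C3, N9 is a neutral amino group, and C2 and C3 are joined by a double bond. Setting the two pictures side by side gives the list of changes. C2-O4 breaks. C3-O4 forms. C3-N9 drops to a single bond. C3-C2 rises to a double bond. The three reacting atoms C2, C3 and O4 are neighbours, so the transition state has to be a ring of three atoms, with the oxygen bound to both carbons at once.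

The question of the height of the barrier comes next. The forecaster pictured C3 as an amino-substituted singlet carbene centre. It reasoned that such a centre would relieve its electron deficiency by drawing a neighbouring group over to itself. An alkoxy group was thought to migrate well because an oxygen lone pair could bridge the two carbons. The forecaster argued that the amino group should stabilise the reactant and so push the barrier up. The imine substituent on C2 was expected to help the transition state by delocalising the electron density that develops at C2. The forecaster concluded that these influences should leave a barrier of middling height. For this step the calculation gives a barrier in electronic energy at B3LYP-D3/TZVP in the gas phase (above the reactant as the data set optimised it on its own) that comes to 48.5 kcal/mol. On the height of the barrier: the blind forecast of 20.0 kcal/mol for the barrier in electronic energy at B3LYP-D3/TZVP in the gas phase (above the reactant as the data set optimised it on its own) came out 28.5 kcal/mol too low.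

The second question is where the oxygen stands in the three-membered ring. The forecaster expected the oxygen to bridge the two carbons and to be closer to C2 than to C3. It reasoned that a shift that releases energy should show the forming bond less developed than the breaking one at the transition state. At the saddle point the calculation gives C2-O4 at 1.94 Å and C3-O4 at 1.94 Å at the transition state. On the breaking bond: the forecast of 1.85 Å for C2-O4 came out 0.09 Å too short, which counts as a hit. On the forming bond: the forecast of 2.05 Å for C3-O4 came out 0.11 Å too long, which counts as a hit.

The third question is how the bonding is shared out in the ring. For what comes next, by bond order is meant the Wiberg bond order in the IAO basis, by charge the IAO charge, at B3LYP-D3(BJ)/def2-SVP on the data set's geometries. The oxygen is tied to the two carbons by C2-O4 with a bond order of 0.46 at the transition state and C3-O4 with a bond order of 0.43. The two bonds of the carbon and nitrogen frame appear as C3-C2 with a bond order of 1.35 and C3-N9 with a bond order of 1.41. On how far each oxygen bond has changed: C2-O4 has made 55% of its change in bond order, and C3-O4 has made 38% of its change in bond order. For the position of the transition state between the two sides, the saddle point is central. The charges at the three ring atoms are given as C2 with a charge of 0.03 e at the transition state, C3 with a charge of -0.07 e and O4 with a charge of -0.43 e.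

The last question is the energy balance between the two sides. The calculation gives a -44.4 kcal/mol reaction energy in electronic energy at B3LYP-D3/TZVP in the gas phase (between the molecules of the two sides, each as the data set optimised it on its own). For the way back it gives a reverse barrier in electronic energy at B3LYP-D3/TZVP in the gas phase (above the product as the data set optimised it on its own) that comes to 92.9 kcal/mol.

The answer: a barrier of 48.5 kcal/mol in electronic energy at B3LYP-D3/TZVP in the gas phase (above the reactant as the data set optimised it on its own); a reaction energy of -44.4 kcal/mol in electronic energy at B3LYP-D3/TZVP in the gas phase (between the molecules of the two sides, each as the data set optimised it on its own).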